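Take nothing on trust but the drawing. At the reactant end of the path stand two molecules, `c1ccc([N-:6][N+:8]#[CH:7])cc1` and `c1cncc([C:3]#[CH:1])c1`, and the whole step as drawn reads `c1ccc([N-:6][N+:8]#[CH:7])cc1.c1cncc([C:3]#[CH:1])c1>>c1ccc(-[n:6]2[n:8][cH:7][cH:1][c:3]2-c2cccnc2)cc1`. As drawn, from left to right, this step is a 1,3-dipolar cycloaddition of a nitrile imine to an alkyne.

In the nitrile imine a phenyl ring carries N6, which bears the formal negative charge. N6 is joined to N8, which bears the formal positive charge, and N8 shares a triple bond with C7, a carbon with one hydrogen. In the alkyne a pyridine ring carries C3, and C3 shares a triple bond with C1, which also carries one hydrogen.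

Now check the drawn product atom by atom. The phenyl ring stands on N6, the pyridine ring stands on C3, and N6, N8, C7, C1 and C3 are linked in sequence. The new ring holds five atoms. Two bonds form: C7-C1 and N6-C3. C7-C1 joins the two carbons that each carry a hydrogen; N6-C3 joins the nitrogen on the phenyl ring to the carbon on the pyridine ring. Each of N8-N6, C7-N8 and C1-C3 stays as a link of the ring.

Energy, sequence and the place of the saddle point lie outside any drawing. For these the calculation must speak, and its terms need stating. The setting, unless another is named: electronic energy, B3LYP-D3(BJ)/def2-SVP, the gas phase, with a barrier measured from the complex of the two partners. The charges are IAO charges and the bond orders are of Wiberg's kind, in the IAO basis.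

Start with the saddle point itself. Where on the way does the transition state lie? The transition state is reached at 14% of the stretch of the path in which the bonds change. And how high does it stand? The climb comes out as a barrier of 9.2 kcal/mol above the complex of the two partners, in electronic energy at B3LYP-D3(BJ)/def2-SVP in the gas phase. Beside it stands a barrier of 12.6 kcal/mol above the complex of the two partners, in electronic energy at ωB97M-V/def2-TZVP//B3LYP-D3(BJ)/def2-SVP in the gas phase. How far have the forming bonds moved at that place? At the transition state the two forming bonds stand, on average, at 14% of their change in bond order; under 40% counts as early and over 60% as late, so it is early; the per cent of the stretch measures something else, the place on the way.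

A claim about a place needs atoms to back it. Turn to C7 and C1, then to N6 and C3: what separates each pair a stretch further on? Once 26% of the stretch of the path in which the bonds change lies behind, the electronic energy at B3LYP-D3(BJ)/def2-SVP in the gas phase has come to 5.2 kcal/mol above the complex of the two partners; C7-C1 measures 2.01 Å (bond order 0.52), N6-C3 measures 2.61 Å (0.21).

Do C7-C1 and N6-C3 change in one go, or one after the other? Along the path C7-C1 changes before N6-C3. At what place does each reach the middle of its change? C7-C1 is half changed at 33% of the stretch of the path in which the bonds change, and N6-C3 is half changed at 67% of that stretch.

What do C7-C1 and N6-C3 measure towards the close of that stretch? Once 98% of the stretch of the path in which the bonds change lies behind, the electronic energy at B3LYP-D3(BJ)/def2-SVP in the gas phase has come to 79.9 kcal/mol below the complex of the two partners; C7-C1 measures 1.43 Å (bond order 1.27), N6-C3 measures 1.45 Å (1.13). The path goes on beyond the point at 98% of that stretch: the energy there is still 18.4 kcal/mol above the minimum at the product end of the path. The calculation gives a reaction energy that comes to -98.3 kcal/mol between the minima at the two ends of the path, in electronic energy at B3LYP-D3(BJ)/def2-SVP in the gas phase.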